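What bonds change in the step `C1CC1[C:3]1=[CH:9][C@@H:6]2CC[C@H:4]1[C:7]2=[O:2]>>[O+:2]#[C-:7].C1CC1[C:3]1=[CH:4]CC[CH:6]=[CH:9]1`, and what barrier does the calculation give for it? In the ketone `[O:2]=[C:7]1[C@@H:4]2CC[C@H:6]1[CH:9]=[C:3]2C1CC1`, C3 carries a cyclopropyl group and is joined by a double bond to C9, which bears one hydrogen. C3 is also bonded to C4, and C9 to C6. C4 and C6 are the two bridgehead carbons and stereocentres of a bridged ring system; each bears one hydrogen and one methylene group, and the two methylene groups are bonded to each other. The carbonyl carbon C7 is bonded to C4, C6 and O2, and forms a one-atom bridge between the two bridgeheads.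

The step drawn here, read from left to right, is a cheletropic loss of carbon monoxide from a cyclic ketone to a diene.

Two bonds break, C6-C7 and C4-C7, and C7 leaves with O2 as carbon monoxide, `[C-:7]#[O+:2]`. The C7-O2 bond, a double bond in the ketone, is a triple bond in carbon monoxide, which is drawn with a formal negative charge on C7 and a formal positive charge on O2. C3-C4 rises to a double bond, C6-C9 rises to a double bond, and C9-C3 drops to a single bond. The diene `[CH:6]1=[CH:9][C:3](C2CC2)=[CH:4]CC1` retains the six-membered carbon ring of the ketone, now with its two new double bonds and free of the bridge. C4 and C6 are no longer stereocentres: each now bears one hydrogen, one methylene group and a double bond, and the cyclopropyl group remains on C3.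

Geometries from B3LYP-D3(BJ)/def2-SVP; on them electronic energies in the gas phase, barriers from the reactant at its lowest located minimum. This step's barrier reads 35.2 kcal/mol at B3LYP/def2-SVP and 34.2 kcal/mol at B3LYP-D3(BJ)/def2-SVP, a move by -1.0 kcal/mol. Of its class 378 steps are computed alike: for them that move has a median of -1.1 kcal/mol, and eight of ten lie between -1.8 kcal/mol and -0.6 kcal/mol: this step lies inside that span. What to allow for on a next step of this class computed alike: 0.7 kcal/mol around the barrier at B3LYP/def2-SVP with the class's median added, as in eight of ten or more of these steps. Held against this step: the sum, 34.1 kcal/mol, lies 0.1 kcal/mol from the barrier at B3LYP-D3(BJ)/def2-SVP, 34.2 kcal/mol: inside the allowance.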